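`COC(=O)[N-:7]/[N+:5](C)=[N:1]/C.COC(=O)[CH:4]=[CH2:3]`

Student: What happens, bond by bond, when this azimine adds to this alkene?

Tutor: Let us begin with the bonds that have to be made, N1-C3 and N7-C4, and keep the drawing in front of us: `COC(=O)[N-:7]/[N+:5](C)=[N:1]/C.COC(=O)[CH:4]=[CH2:3]>>COC(=O)[N:7]1[N:5](C)[N:1](C)[CH2:3][C@@H:4]1C(=O)OC`. Two bonds form here, and nothing in the drawing breaks outright: N1-N5 drops to a single bond, and C3-C4 drops to a single bond. The step drawn here, read from left to right, is a 1,3-dipolar cycloaddition of an azimine to an alkene.

Now read the partners atom by atom. In the azimine `C/[N:1]=[N+:5](\C)[N-:7]C(=O)OC` three nitrogens stand in a chain, with N5 in the middle and N7 and N1 at the ends. N7 carries the formal negative charge and a methoxycarbonyl group. N5 carries the formal positive charge and a methyl group. N1 carries a methyl group of its own and is joined to N5 by the drawn double bond. In the alkene `[CH2:3]=[CH:4]C(=O)OC`, C3 is the methylene end and C4 bears the ester group.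

So the two ends of the nitrogen chain become joined to the two ends of the carbon-carbon double bond: N1 to C3, and N7 to C4. N5 gains no bond to carbon. The product `COC(=O)[C@H]1CN(C)N(C)N1C(=O)OC` carries no formal charges and holds a five-membered ring of three nitrogens and two carbons. Every substituent stays on the atom that brought it, and the methylene end is now a ring member.

Two things stay open, and the drawing settles neither. Where along the path does the transition state lie? And do N1-C3 and N7-C4 change together, or one after the other?

To follow this we need a scale. What follows is electronic energy at B3LYP-D3(BJ)/def2-SVP in the gas phase wherever nothing else is named, with each barrier counted from the complex of the two partners. Bond orders are Wiberg bond orders in the IAO basis. Each place where we stop gives an energy and, for both atom pairs, a length and a bond order.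

Look at the two atom pairs that are to be joined, N1 with C3 and N7 with C4. 2% into the stretch of the path in which the bonds change, the electronic energy at B3LYP-D3(BJ)/def2-SVP in the gas phase stands at 3.6 kcal/mol above the complex of the two partners; N1-C3 is 2.60 Å long (bond order 0.08), N7-C4 is 2.66 Å long (0.05).

Next, look for the top of the profile. The transition state comes at 50% of the stretch of the path in which the bonds change. The calculated structure there has an endo shape, with the carbonyl of the ester group on C4 s-cis to the reacting C3-C4 double bond. This transition state carries a barrier of 11.7 kcal/mol in electronic energy above the complex of the two partners at B3LYP-D3(BJ)/def2-SVP in the gas phase. Beside it stands a barrier of 16.4 kcal/mol in electronic energy above the complex of the two partners at ωB97M-V/def2-TZVP//B3LYP-D3(BJ)/def2-SVP in the gas phase.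

How far have the bonds come at that top? Judged by how far the bond changes have come, the transition state is early.

Turn now to the two new bonds and how they run against each other. Along the path the bonds change in one stage. At the transition state, N1-C3 is further along than N7-C4. Take each bond separately along the stretch: N1-C3 is half changed at 50% of the stretch of the path in which the bonds change, and N7-C4 is half changed at 69% of that stretch.

Beyond the saddle point, come back to the atoms N1, C3, N7 and C4 and look at the same two distances. 97% into the stretch of the path in which the bonds change, the electronic energy at B3LYP-D3(BJ)/def2-SVP in the gas phase stands at 13.0 kcal/mol below the complex of the two partners; N1-C3 is 1.49 Å long (bond order 0.97), N7-C4 is 1.62 Å long (0.86). At 97% of that stretch the path is not yet at its end: the energy there lies 13.0 kcal/mol above the minimum at the product end of the path. The step has a reaction energy in electronic energy between the minima at the two ends of the path at B3LYP-D3(BJ)/def2-SVP in the gas phase that comes to -26.0 kcal/mol.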